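`COC/[N:1]=[CH:4]/[CH:5]=[CH:9]\[O:6][C:3](C)=O>>COC[N:1](/[CH:4]=[CH:5]\[CH:9]=[O:6])[C:3](C)=O`

`C[C:3](=O)[O:6]/[CH:9]=[CH:5]\[CH:4]=[N:1]\c1cccc(Cl)c1>>C[C:3](=O)[N:1](c1cccc(Cl)c1)/[CH:4]=[CH:5]\[CH:9]=[O:6]`

One class holds both reactions shown: taken from left to right as drawn, either one is a 1,5-shift of an acyl group from oxygen to nitrogen.

The two reactions differ in one group: the substituent on N1, methoxymethyl in the methoxymethyl member and 3-chlorophenyl in the 3-chlorophenyl member. Each side of each reaction holds a single molecule. On the left-hand side stands an open chain of five atoms, N1, C4, C5, C9 and O6, with a double bond between N1 and C4, a second double bond between C5 and C9, and an acetyl group attached to O6 through its carbonyl carbon, C3. The left-hand molecule is therefore an imine at one end of the chain and an enol acetate at the other. On the right-hand side the acetyl group stands on N1, which makes that end an amide, and the other end of the chain is an aldehyde. The new bond is N1-C3, and O6-C3 is lost. Along the chain, N1-C4 drops to a single bond, C4-C5 rises to a double bond, C5-C9 drops to a single bond and C9-O6 rises to a double bond. On both sides the changed group sits directly on N1, an atom whose bonds change. On the left-hand side it shares N1 with C4; on the right-hand side it shares N1 with C4 and C3. In the methoxymethyl member a methylene carbon is bonded to N1 and carries the methoxy oxygen. In the 3-chlorophenyl member a ring carbon is bonded to N1, and the chlorine stands meta to that carbon.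

What is compared throughout is the electronic reaction energy at B3LYP-D3(BJ)/def2-SVP; a difference of 1.0 kcal/mol or less is too close to call; above that, the lower reaction energy is the more negative or less positive one; right-hand side less left-hand side, taken between the reactant and the product, each at its lowest located minimum: that is either member's reaction energy; reactants and products keep their gas-phase structures, and the solvent model is applied to these in a single-point calculation.

The reaction energies in the gas phase are -7.5 kcal/mol (the methoxymethyl member) and -1.5 kcal/mol (the 3-chlorophenyl member); the methoxymethyl member's reaction energy is the lower of the two, by 6.0 kcal/mol.

In a conductor-like polarizable continuum model of toluene the methoxymethyl member shows a reaction energy of -9.1 kcal/mol, the 3-chlorophenyl member one of -3.6 kcal/mol: a difference of 5.5 kcal/mol, and the methoxymethyl member lies lower.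

Subtracting the methoxymethyl member's reaction energy from the 3-chlorophenyl member's gives the energy of a formal exchange: the 3-chlorophenyl member's reaction forwards, the methoxymethyl member's backwards.

On going from the gas phase to the conductor-like model of toluene the reaction energy of the methoxymethyl member shifts by -1.6 kcal/mol, the one of the 3-chlorophenyl member by -2.1 kcal/mol; that takes the difference from +6.0 kcal/mol to +5.5 kcal/mol: a change of 0.5 kcal/mol.

The count for this class covers 168 pairs built from 147 reactions: 0.6 kcal/mol is the median size of a difference's change, 1.0 kcal/mol that of a reaction energy's shift; in eight pairs out of ten the change is 1.2 kcal/mol or less; a lower member is named in the gas phase in 107 pairs; in the conductor-like model of toluene that member stays lower in 95, gives way in none, and the call is too close in 12; this pair was itself counted.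

For one more pair from the class, the difference in the gas phase is kept as the estimate in the conductor-like model of toluene, with 1.2 kcal/mol either way covering eight cases out of ten; the ranking is kept in 95 of 107 ranked pairs; one reaction energy alone shifts by 1.0 kcal/mol in the median, more than the 0.6 kcal/mol of a difference but short of double; whether the continuum model is right in itself, these counts do not say.

Held against that rule, this pair's difference changes by 0.5 kcal/mol, within the rule's 1.2 kcal/mol; and the methoxymethyl member keeps the lower reaction energy from the gas phase to the conductor-like model of toluene.

How often such an estimate holds was counted on some computed cases of the class; for further cases it may hold less often.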